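`COC(=O)C[C:9](CC(=O)OC)([C:2](=[O:1])[O-:8])[N+:3](=[O:4])[O-:5]`

Notes on this step, structures first. C9 is a quaternary carbon: it carries the carboxylate carbon C2, the nitro nitrogen N3 and two methylene arms, each ending in a methyl ester. The reactant has a formal minus on O8 and the nitro group has a plus on N3 and a minus on O5, and C9 bears no hydrogen. The reaction as drawn: `COC(=O)C[C:9](CC(=O)OC)([C:2](=[O:1])[O-:8])[N+:3](=[O:4])[O-:5]>>COC(=O)C[C:9](CC(=O)OC)=[N+:3]([O-:4])[O-:5].[C:2](=[O:1])=[O:8]`. The step drawn here, read from left to right, is a loss of carbon dioxide from a nitroacetate anion.

Reading across the arrow, C2-C9 breaks. C2 leaves with O1 and O8 as carbon dioxide, and C2-O8 rises to a double bond. The other fragment keeps both arms. In it C9-N3 rises to a double bond and N3-O4 drops to a single bond, with a formal minus on both O4 and O5. The drawn net charge stays at minus one on both sides, and no hydrogen moves.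

What would one expect from this alone? The forecaster pictured the electron pair of C2-C9 staying on C9 and passing through N3 onto the nitro oxygens. The forecaster reasoned that the nitro group would be an excellent sink for that charge. It expected the loss of carbon dioxide to be much easier here than from a plain malonate-type system. It argued that the fully substituted C9 would raise the reactant energy, and that going from tetrahedral to planar would lower both the barrier and the product energy. The barrier should then be of the order that a strongly activated loss of carbon dioxide requires. The forecaster expected the product side to lie clearly below the reactant in electronic energy, because a planar, delocalized anion and a very stable triatomic molecule would replace the fully substituted centre.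

Before any energy, the convention: unless the sentence names something else, read every energy as electronic energy at ωB97M-V/def2-TZVP on geometries from B3LYP-D3(BJ)/ma-def2-SVP (with p functions on hydrogen) in a conductor-like polarizable continuum model of water and every barrier as measured from the reactant at its lowest located minimum; the geometries were optimised in that medium too. For the height of the saddle point, the calculation finds a barrier of 16.2 kcal/mol above the reactant at its lowest located minimum, in electronic energy at ωB97M-V/def2-TZVP//B3LYP-D3(BJ)/ma-def2-SVP (with p functions on hydrogen) in a conductor-like polarizable continuum model of water. The blind forecast of 18.0 kcal/mol for the barrier in electronic energy above the reactant at its lowest located minimum at ωB97M-V/def2-TZVP//B3LYP-D3(BJ)/ma-def2-SVP (with p functions on hydrogen) in a conductor-like polarizable continuum model of water proved 1.8 kcal/mol too high, which counts as a hit.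

From the bare electronic energy I go through the other kinds, one at a time. Next comes a barrier of 14.6 kcal/mol above the reactant at its lowest located minimum, in electronic energy with zero-point energy at ωB97M-V/def2-TZVP//B3LYP-D3(BJ)/ma-def2-SVP (with p functions on hydrogen) in a conductor-like polarizable continuum model of water. Enthalpy is the following kind, with a barrier of 14.6 kcal/mol above the reactant at its lowest located minimum, in enthalpy at ωB97M-V/def2-TZVP//B3LYP-D3(BJ)/ma-def2-SVP (with p functions on hydrogen) in a conductor-like polarizable continuum model of water. The harmonic treatment of free energy brings a barrier of 15.3 kcal/mol above the reactant at its lowest located minimum, in free energy (harmonic, 1 atm) at ωB97M-V/def2-TZVP//B3LYP-D3(BJ)/ma-def2-SVP (with p functions on hydrogen) in a conductor-like polarizable continuum model of water. Treating the low modes after Grimme brings a barrier of 14.7 kcal/mol above the reactant at its lowest located minimum, in free energy (low modes after Grimme, 1 atm) at ωB97M-V/def2-TZVP//B3LYP-D3(BJ)/ma-def2-SVP (with p functions on hydrogen) in a conductor-like polarizable continuum model of water.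

The standard state of a dissolved species is the reference concentration or pressure at which its free energy is quoted. The switch of standard state brings a barrier of 15.3 kcal/mol above the reactant at its lowest located minimum, in free energy (harmonic, 1 M) at ωB97M-V/def2-TZVP//B3LYP-D3(BJ)/ma-def2-SVP (with p functions on hydrogen) in a conductor-like polarizable continuum model of water, and with low modes after Grimme a barrier of 14.7 kcal/mol above the reactant at its lowest located minimum, in free energy (low modes after Grimme, 1 M) at ωB97M-V/def2-TZVP//B3LYP-D3(BJ)/ma-def2-SVP (with p functions on hydrogen) in a conductor-like polarizable continuum model of water.

From where is all this counted? The minimum at the reactant end of the path is a starting point of its own, and from there the calculation has a barrier of 15.4 kcal/mol above the minimum at the reactant end of the path, in electronic energy at ωB97M-V/def2-TZVP//B3LYP-D3(BJ)/ma-def2-SVP (with p functions on hydrogen) in a conductor-like polarizable continuum model of water.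

Now where the step leads. The path closes with a reaction energy that comes to 4.8 kcal/mol between the minima at the two ends of the path, in electronic energy at ωB97M-V/def2-TZVP//B3LYP-D3(BJ)/ma-def2-SVP (with p functions on hydrogen) in a conductor-like polarizable continuum model of water. The path also shows a reaction energy that comes to 3.1 kcal/mol between the minima at the two ends of the path, in electronic energy at B3LYP-D3(BJ)/ma-def2-SVP (with p functions on hydrogen) in a conductor-like polarizable continuum model of water. The two sides show a reaction energy that comes to 10.1 kcal/mol between the separate, relaxed molecules of the two sides, in electronic energy at ωB97M-V/def2-TZVP//B3LYP-D3(BJ)/ma-def2-SVP (with p functions on hydrogen) in a conductor-like polarizable continuum model of water. The blind forecast of -9.0 kcal/mol for the reaction energy in electronic energy between the separate, relaxed molecules of the two sides at ωB97M-V/def2-TZVP//B3LYP-D3(BJ)/ma-def2-SVP (with p functions on hydrogen) in a conductor-like polarizable continuum model of water proved 19.1 kcal/mol too low.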